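The bonds to be made in `C[C:5]#[N+:7][O-:4].CC(=O)/[CH:9]=[CH:6]/C(F)(F)F>>CC(=O)[C@@H:9]1[C:5](C)=[N:7][O:4][C@H:6]1C(F)(F)F` are C5-C9 and O4-C6, and no bond is broken outright. Two molecules stand on the left. One is a nitrile oxide, `C[C:5]#[N+:7][O-:4]`: a methyl group sits on C5, a triple bond ties C5 to N7, and a single bond ties N7 to O4, with a formal plus on N7 and a formal minus on O4. The other is `CC(=O)/[CH:9]=[CH:6]/C(F)(F)F`, with a double bond between C9 and C6, an acetyl group on C9 and a trifluoromethyl group on C6, these two groups lying on opposite sides of the double bond as drawn.

I read this as a ring-building step. The three-atom chain C5, N7, O4 adds across C9-C6 through its two ends. The drawing also says which end goes where: C5 bonds to C9, the carbon with the acetyl group, and O4 bonds to C6, the carbon with the trifluoromethyl group. The product is `CC(=O)[C@@H:9]1[C:5](C)=[N:7][O:4][C@H:6]1C(F)(F)F`, an isoxazoline whose drawn ring has five atoms, with the formal charges gone. The methyl group stays on C5, the acetyl group stays on C9 and the trifluoromethyl group stays on C6. C9 and C6 each keep one hydrogen and are now drawn as stereocentres. Nothing leaves: every atom of the two starting molecules ends up in the one product.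

C5-C9 and O4-C6 form in the same step. At the transition state the reacting atoms make a ring of five atoms, and the carbonyl of the acetyl group lies s-trans to the reacting C9-C6 double bond.

No structure was relaxed in a solvent: each number there rests on single points at the gas-phase geometries and is set against the gas phase; energies are electronic, at B3LYP-D3(BJ)/def2-SVP, the barrier counted from the complex of the two partners; 0.5 kcal/mol or less counts as about the same. The calculation gives a barrier of 13.3 kcal/mol in the gas phase. For acetonitrile, the conductor-like model lowers the barrier by 0.4 kcal/mol; SMD lowers it by 0.5 kcal/mol: both count as about the same as in the gas phase. For toluene, the conductor-like model lowers the barrier by 0.2 kcal/mol; SMD raises it by 0.3 kcal/mol: both count as about the same as in the gas phase. Between the two solvents in the conductor-like model the barrier differs by 0.2 kcal/mol, which counts as about the same. By charge is meant the IAO charge. The labelled atoms are C5, N7 and O4 of the nitrile oxide and the double-bond carbons C9 and C6: C5-C9 and O4-C6 form, C5-N7 drops to a double bond, C9-C6 drops to a single bond, and N7-O4 is drawn single on both sides. Signs aside, the labelled atoms bear about as much charge at the transition state as at the reactant end of the path. In every 100 steps computed alike whose labelled atoms bear about as much charge, signs aside, at the transition state, acetonitrile in the conductor-like model lowers the barrier in 51, raises it in 16 and leaves it about the same in 33: this step belongs to the 33 with about the same barrier; in SMD acetonitrile leaves this step's barrier about the same.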